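`C1CC1[N+:5](=[CH2:8])[O-:7].c1coc([C:6]#[N:4])n1`

The question is how high the barrier of this step lies, and which choices stand behind the number quoted for it.

The ring in which the bonds change has five atoms, C8, N5, O7, C6 and N4, and the reaction as drawn shows where each one sits: `C1CC1[N+:5](=[CH2:8])[O-:7].c1coc([C:6]#[N:4])n1>>c1coc([C:6]2=[N:4][CH2:8][N:5](C3CC3)[O:7]2)n1`. In `[CH2:8]=[N+:5]([O-:7])C1CC1`, N5 carries the cyclopropyl group, a double bond to the methylene end C8, a single bond to O7 and a positive formal charge, while O7 bears the negative one. In `[N:4]#[C:6]c1ncco1`, C6 and N4 make up the cyano group. C8-N4 and O7-C6 are the two new bonds. C8-N5 drops to a single bond, and N4-C6 goes from a triple bond to a double bond. The step drawn here, read from left to right, is a 1,3-dipolar cycloaddition of a nitrone to a nitrile.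

Three things are open. How high is the saddle point? From which starting point is that height counted? What happens to the number when the level changes?

What follows is electronic energy at ωB97M-V/def2-TZVP on geometries from B3LYP-D3(BJ)/def2-SVP in the gas phase wherever nothing else is named, with each barrier counted from the separated molecules. The calculation assigns the step an 11.9 kcal/mol barrier in electronic energy above the separated molecules at ωB97M-V/def2-TZVP//B3LYP-D3(BJ)/def2-SVP in the gas phase.

The starting point comes next. The same saddle point also carries a 19.4 kcal/mol barrier in electronic energy above the complex of the two partners at ωB97M-V/def2-TZVP//B3LYP-D3(BJ)/def2-SVP in the gas phase. Counted from the complex of the two partners the barrier in electronic energy at B3LYP-D3(BJ)/def2-SVP in the gas phase is 9.4 kcal/mol higher than counted from the separated molecules. The depth of the complex is no sharp number here: in a double-zeta basis close partners borrow each other's basis functions, and that lowers both the complex and the transition state by a few kcal/mol against the separated molecules.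

The level is the remaining question. The saddle point and the minima on both sides keep their geometries, and only the method for the energy changes. The barrier in electronic energy above the separated molecules in the gas phase, always with the saddle point and the minima on both sides as optimised at B3LYP-D3(BJ)/def2-SVP, comes to 9.5 kcal/mol at B3LYP-D3(BJ)/def2-SVP, 7.2 kcal/mol at PBE0-D3(BJ)/def2-SVP, 14.5 kcal/mol at ωB97X-D/def2-TZVP and 11.9 kcal/mol at ωB97M-V/def2-TZVP. The geometries came from one of these levels, and that level serves as the reference. Set against B3LYP-D3(BJ)/def2-SVP, PBE0-D3(BJ)/def2-SVP//B3LYP-D3(BJ)/def2-SVP lowers the barrier, counted from the separated molecules, by 2.3 kcal/mol, both in electronic energy in the gas phase. On the other side, set against B3LYP-D3(BJ)/def2-SVP, ωB97X-D/def2-TZVP//B3LYP-D3(BJ)/def2-SVP raises the barrier, counted from the separated molecules, by 5.0 kcal/mol, both in electronic energy in the gas phase.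

Where does the step lead? The path ends at `c1coc([C:6]2=[N:4][CH2:8][N:5](C3CC3)[O:7]2)n1`, in which the ring is closed and N5 still bears the cyclopropyl group. The step shows a reaction energy in electronic energy between the minima at the two ends of the path at B3LYP-D3(BJ)/def2-SVP in the gas phase that comes to -15.7 kcal/mol. The step also has a reaction energy in electronic energy between the minima at the two ends of the path at ωB97M-V/def2-TZVP//B3LYP-D3(BJ)/def2-SVP in the gas phase that comes to -19.6 kcal/mol.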